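For the step `O=[C:4](O)[OH:3].C=[CH:9]C>>C=[C:9](C)[C:4](=O)O.[OH2:3]`, how far and in which direction does the barrier differ between two kinds of calculation on one set of geometries, does this step go with its class, and what is to be allowed for on a next step of that class? The bonds to be made are C9-C4 and H9-O3, and the bonds to be broken are C9-H9 and C4-O3. In this step, as in every member of its class, a carbon-carbon bond forms, a hydrogen-oxygen bond forms, a carbon-hydrogen bond breaks and a carbon-oxygen bond breaks; the members are steps that start from two molecules, all from a public data set and recomputed here. Of a structure only the changing bonds, and which of them have an atom in common, decide on membership; 10 non-hydrogen atoms is the largest member's size. One reactant, `O=[C:4](O)[OH:3]`, is carbonic acid: its central carbon C4 carries three oxygens and no carbon, namely a doubly bonded oxygen, a hydroxyl group, and the hydroxyl oxygen O3. The other reactant, `C=[CH:9]C`, is propene, and C9 is its middle carbon, with a double bond to the methylene end, a methyl group and the hydrogen H9. At the saddle point C9, C4, O3 and H9 form a ring of four atoms. New in the products is the C9-C4 bond: C9 now bears a carboxylic acid group in place of H9, and this gives methacrylic acid, `C=[C:9](C)[C:4](=O)O`. O3, which carried one hydrogen, now carries two, the former H9 among them, as water, `O`. Geometries from B3LYP-D3(BJ)/def2-SVP; on them electronic energies in the gas phase, barriers from the separated molecules. -0.6 kcal/mol: by so much this step's barrier moves from M06-2X/def2-TZVP, 79.4 kcal/mol, to ωB97M-V/def2-TZVP, 78.8 kcal/mol. Eight of ten of the 72 steps of its class computed alike show a move between -1.4 kcal/mol and -0.3 kcal/mol, with a median of -0.8 kcal/mol: this step lies inside that span. Take the barrier at M06-2X/def2-TZVP of a next step computed alike and add the median of its class; the barrier at ωB97M-V/def2-TZVP should lie within 0.6 kcal/mol of that: of the steps counted, eight of ten or more bear that out. If nothing is added, this step's barrier at M06-2X/def2-TZVP is 0.6 kcal/mol off the one at ωB97M-V/def2-TZVP; adding the median gives 78.6 kcal/mol and leaves 0.2 kcal/mol: within the allowance. This step is itself among the 72 steps counted.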